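Look at the drawing with me: `O[C@H](COc1c2c(ccc1)cccc2)C[N:4](C(C)C)C.C=C[CH2:9][Br:1]>>C=C[CH2:9][N@@+:4](C)(C[C@H](O)COc1cccc2ccccc12)C(C)C.[Br-:1]`. What sits on the reacting atoms? N4 in the substrate carries three carbon groups: a methyl group, an isopropyl group and a three-carbon chain with a hydroxyl group on its middle carbon and, on its terminal carbon, an oxygen linked to a naphthalene ring. Does N4 bear a hydrogen? It does not. Now turn to the allyl bromide. C9 carries Br1 and two hydrogens, and its carbon neighbour is part of a carbon-carbon double bond.

Which bonds change? There are two for you to watch: N4-C9 forms and C9-Br1 breaks. In the product, N4 bears four different carbon groups and a positive formal charge, while Br1 is a bromide anion with a negative formal charge. The drawing shows a halide displacement at carbon by a tertiary amine.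

That leaves you three questions. What do the two bonds look like at the saddle point, which partner gives up charge there, and how large is the barrier?

Begin with lengths. The optimised reactant has C9-Br1 measuring 1.96 Å at the start of the path. The saddle point shows 2.00 Å for N4-C9 and 2.57 Å for C9-Br1 at the transition state. In the product you find an N4-C9 distance of 1.52 Å at the product end.

What about bond orders? A word on the terms: GFN2-xTB supplied both the charges and the Wiberg bond orders. Here you have N4-C9 with a bond order of 0.36 at the saddle point, alongside C9-Br1 with a bond order of 0.43.

And the charge? The substrate has given up charge at the saddle point, and the allyl bromide has taken up charge at the transition state.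

Finally, how large is the barrier? The neural network potential OrbMol v2 gave the structures and energies. For the energy, barriers start from the complex of both partners, in gas-phase electronic energy, save where noted. The computation shows a barrier that comes to 28.9 kcal/mol. The path was followed from a single initial conformer. The potential stands in for ωB97M-V in def2-TZVPD.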